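`C[C:9]#[C:7][CH2:3][CH2:1][OH:2]`

One change only: the group on C9, the outer alkyne carbon, is a methyl in `CC#CCCO` and a hydrogen in `C#CCCO`. With labels, the methyl reaction reads `C[C:9]#[C:7][CH2:3][CH2:1][OH:2]>>C[C:9]1=[CH:7][CH2:3]1.[O:2]=[CH2:1]`, and the hydrogen one `[OH:2][CH2:1][CH2:3][C:7]#[CH:9]>>[CH:7]1=[CH:9][CH2:3]1.[O:2]=[CH2:1]`.

Reading the structures. The hydroxyl hydrogen H2 leaves O2 and is bonded to C7 in the product. C9-C3 forms and closes a three-membered ring. C3-C1 breaks, and C1 and O2 make up formaldehyde on the product side. The six reacting atoms form a ring at the saddle point. The varied group sits directly on C9, an atom that gains a bond.

Questions for myself. What does the methyl do to the barrier? How far has the new bond at C9 come in each member? Does the hydrogen transfer at the neighbouring C7 look different? Where does the charge sit?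

Convention for the energies: unless something else is named, an energy here is an electronic energy at ωB97X-D3/def2-TZVP in the gas phase, and a barrier is counted from the reactant as the data set optimised it. The energies at ωB97X-D3/def2-TZVP are those of the data set of Grambow, Pattanaik and Green; the set checked for each saddle point that the motion of the imaginary mode fits the bonds that change and reports no path followed down from any of them; bond orders, charges and any energy named at B3LYP-D3(BJ)/def2-SVP are ours, on the data set's geometries.

For the barrier, the calculation gives that going from the hydrogen member to the methyl member lowers the barrier in electronic energy at ωB97X-D3/def2-TZVP in the gas phase (above the reactant as the data set optimised it) by 4.6 kcal/mol, from 86.1 kcal/mol to 81.5 kcal/mol.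

Now the two saddle points, side by side. Note on definitions: the bond orders are of Wiberg's kind, in the IAO basis and the charges are IAO charges, at B3LYP-D3(BJ)/def2-SVP on the data set's geometries.

The bond at the substituted carbon is the one to ask about at once: the share of its change in bond order that C3-C9 has made at the transition state of the hydrogen member, 45%, and the share of its change in bond order that C9-C3 has made at the transition state of the methyl member, 42%, are about the same. Its partner at C3 is the breaking carbon-carbon bond, where the share of its change in bond order that C1-C3 has made at the transition state of the hydrogen member, 40%, and the share of its change in bond order that C3-C1 has made at the transition state of the methyl member, 41%, are about the same.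

Then the hydrogen transfer. On the carbon side, the share of its change in bond order that C7-H2 has made at the transition state of the hydrogen member, 69%, is smaller than that at the transition state of the methyl member, 77%. On the oxygen side, the share of its change in bond order that O2-H2 has made at the transition state of the hydrogen member, 71%, is smaller than that at the transition state of the methyl member, 78%.

Inside the methyl member: at the transition state of the methyl member, O2-H2 and C7-H2 are about equally far along, and C9-C3 and C3-C1 are about equally far along at the transition state of the methyl member. Between the two kinds of bond there, at the transition state of the methyl member, C9-C3 is less advanced than C7-H2, and at the transition state of the methyl member, C3-C1 is less advanced than O2-H2.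

Inside the hydrogen member: at the transition state of the hydrogen member, O2-H2 and C7-H2 are about equally far along, and at the transition state of the hydrogen member, C3-C9 is less advanced than C7-H2. Also, at the transition state of the hydrogen member, O2-H2 is further along than C1-C3.

Charges next, beginning at the substituted atom: the charge on C9 at the transition state of the methyl member, 0.10 e, is more positive than that at the transition state of the hydrogen member, -0.09 e. On its alkyne neighbour, the charge on C7 at the transition state of the hydrogen member, -0.10 e, is more positive than that at the transition state of the methyl member, -0.13 e. For the hydrogen in transfer, the charge on H2 at the transition state of the hydrogen member, 0.23 e, and that at the transition state of the methyl member, 0.21 e, are about the same. For the oxygen, the charge on O2 at the transition state of the hydrogen member, -0.52 e, and that at the transition state of the methyl member, -0.53 e, are about the same. For the two carbons of the breaking bond, the charge on C1 at the transition state of the hydrogen member, 0.04 e, and that at the transition state of the methyl member, 0.05 e, are about the same, and the charge on C3 at the transition state of the hydrogen member, -0.25 e, and that at the transition state of the methyl member, -0.26 e, are about the same.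

On where each saddle point lies between its two sides, the transition state is central in both members.

What about the energy of the whole step? The calculation gives that the reaction energy in electronic energy at ωB97X-D3/def2-TZVP in the gas phase (between the two sides as the data set optimised them) for the hydrogen member, 36.5 kcal/mol, and that for the methyl member, 36.2 kcal/mol, are about the same.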